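The groups next to the reacting atoms can be read off the drawn reaction, `COC(=O)[CH:3]=[N+:9]=[N-:6].C[C:8]#[C:4]CO>>COC(=O)[C@@H:3]1[N:9]=[N:6][C:4](CO)=[C:8]1C`. The methyl ester group sits directly on C3, which also carries one hydrogen and is bonded to N9, and N6 ends the chain beyond N9. On the other partner, C8 bears a methyl group, C4 bears a hydroxymethyl group, and C8-C4 is the triple bond. The step drawn here, read from left to right, is a 1,3-dipolar cycloaddition of a diazo compound to an alkyne.

Two bonds form, C3-C8 and N6-C4. C3-N9 drops to a single bond, and C8-C4 stands as a double bond in the product. That product is a ring of five atoms in which C3 is a tetrahedral stereocentre carrying the ester group. In the transition state discussed here, the ester carbonyl group is s-trans to the reacting C3-N9 double bond.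

The forecaster reasoned that the ester group would pull electron density from the dipole. It expected the carbon end of the dipole to be somewhat deactivated. The alkyne was thought to be a plain unactivated partner with no strong acceptor. The forecaster concluded that this poorly matched pairing would govern the barrier. It assumed that the s-trans form should lie close to the alternative conformer. The forecaster reasoned that trading the triple bond and the cumulated diazo linkage for two new sigma bonds should be strongly favourable. It expected the weak nitrogen-nitrogen bond of the product to moderate that gain, so the step should still be clearly downhill.

To put numbers on this, energies are given in electronic energy at ωB97M-V/def2-TZVP//B3LYP-D3(BJ)/def2-SVP in the gas phase and a barrier is counted from the separated molecules, unless something else is named. The calculation gives a barrier of 20.1 kcal/mol at ωB97M-V/def2-TZVP//B3LYP-D3(BJ)/def2-SVP in the gas phase, in electronic energy, above the separated molecules. Concerning the height of the saddle point, the blind forecast of 20.0 kcal/mol for the barrier in electronic energy above the separated molecules at ωB97M-V/def2-TZVP//B3LYP-D3(BJ)/def2-SVP in the gas phase came out 0.1 kcal/mol too low, which counts as a hit.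

One and the same saddle point can be quoted in several kinds of energy, starting from this bare electronic value. Zero-point energy is the vibrational energy that a molecule retains even in its lowest level. Counting it gives a barrier of 21.3 kcal/mol at ωB97M-V/def2-TZVP//B3LYP-D3(BJ)/def2-SVP in the gas phase, in electronic energy with zero-point energy, above the separated molecules. Enthalpy comes next, with a barrier of 20.7 kcal/mol at ωB97M-V/def2-TZVP//B3LYP-D3(BJ)/def2-SVP in the gas phase, in enthalpy, above the separated molecules. In free energy, the harmonic treatment gives a barrier of 35.0 kcal/mol at ωB97M-V/def2-TZVP//B3LYP-D3(BJ)/def2-SVP in the gas phase, in free energy (harmonic, 1 atm), above the separated molecules. The low modes after Grimme lead to a barrier of 35.2 kcal/mol at ωB97M-V/def2-TZVP//B3LYP-D3(BJ)/def2-SVP in the gas phase, in free energy (low modes after Grimme, 1 atm), above the separated molecules. At the other standard state, the harmonic treatment gives a barrier of 33.1 kcal/mol at ωB97M-V/def2-TZVP//B3LYP-D3(BJ)/def2-SVP in the gas phase, in free energy (harmonic, 1 M), above the separated molecules. The low modes after Grimme, at that standard state, lead to a barrier of 33.3 kcal/mol at ωB97M-V/def2-TZVP//B3LYP-D3(BJ)/def2-SVP in the gas phase, in free energy (low modes after Grimme, 1 M), above the separated molecules.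

The path ends on a -41.5 kcal/mol reaction energy at ωB97M-V/def2-TZVP//B3LYP-D3(BJ)/def2-SVP in the gas phase, in electronic energy, between the minima at the two ends of the path. The step also shows a -34.7 kcal/mol reaction energy at B3LYP-D3(BJ)/def2-SVP in the gas phase, in electronic energy, between the minima at the two ends of the path. The separated molecules yield a -49.5 kcal/mol reaction energy at ωB97M-V/def2-TZVP//B3LYP-D3(BJ)/def2-SVP in the gas phase, in electronic energy, between the separate, relaxed molecules of the two sides. The blind forecast of -39.0 kcal/mol for the reaction energy in electronic energy between the separate, relaxed molecules of the two sides at ωB97M-V/def2-TZVP//B3LYP-D3(BJ)/def2-SVP in the gas phase came out 10.5 kcal/mol too high.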